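`C[C:3](=[O:1])[N:4](O)[C:9](C)(C)C`

On the reacting atoms of this molecule sit a methyl group at the carbonyl carbon C3 and, at N4, a hydroxyl group and a tert-butyl group, attached through its central carbon C9: `C[C:3](=[O:1])[N:4](O)[C:9](C)(C)C>>C/[C:3]([O:1][C:9](C)(C)C)=[N:4]\O`. The steps classed with this one are steps that start from one molecule, taken from two public data sets and computed anew; they share one pattern of bonds with it: a carbon-oxygen bond forms, a carbon-nitrogen bond breaks, a carbon-nitrogen single bond becomes a double bond and a carbon-oxygen double bond becomes a single bond. In the steps of one class the same bonds change and the same ones share an atom; the members have at most 10 non-hydrogen atoms. The starting molecule is a hydroxamic acid, and its reacting atoms make up the chain O1, C3, N4, C9. O1 and N4 both sit on C3, and the tert-butyl group shifts between these two neighbours of C3, from nitrogen to oxygen, within the one molecule. C9-N4 breaks and C9-O1 forms in the same step. C3-N4 rises to a double bond and C3-O1 drops to a single bond. At the saddle point, C9, O1, C3 and N4 form a ring of four atoms. New in the product are the tert-butyl ether link at O1 and the carbon-nitrogen double bond: C3 now bears the methyl group, the oxygen of that ether and the doubly bonded N4, and N4 now bears the hydroxyl group as its one single-bonded neighbour. Gas phase, electronic energies, barriers from the minimum at the reactant end of the path; the geometries come from B3LYP-D3(BJ)/def2-SVP. 61.7 kcal/mol at B3LYP/def2-SVP, 62.3 kcal/mol at B3LYP-D3(BJ)/def2-SVP: this step's barrier moves by +0.6 kcal/mol between the two. Its class, 122 steps computed alike, has a median of +0.3 kcal/mol for that change, with eight of ten from -0.5 kcal/mol to +1.0 kcal/mol: this step lies inside that span. A small median move, +0.3 kcal/mol: the allowance is what to mind; take the barrier at B3LYP/def2-SVP of a next step computed alike and add the median of its class; the barrier at B3LYP-D3(BJ)/def2-SVP should lie within 0.8 kcal/mol of that: in the class itself that held for eight of ten or more of the steps. For this step the sum of 61.7 kcal/mol and the median is 62.0 kcal/mol; the barrier at B3LYP-D3(BJ)/def2-SVP is 62.3 kcal/mol, 0.3 kcal/mol away, within the allowance; without the median the distance is 0.6 kcal/mol. This step is itself among the 122 steps counted.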